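Bonds to track in `COC(OC)[C@@:2]1(C)[CH2:9][C:8](=O)[O:3]1>>COC(OC)[C:2](C)=[CH2:9].O=[C:8]=[O:3]`: C9-C8 and C2-O3 break. As drawn, from left to right, this step is a loss of carbon dioxide from a beta-lactone ([2+2] cycloreversion to an alkene). The left side is one molecule, `COC(OC)[C@@:2]1(C)[CH2:9][C:8](=O)[O:3]1`, built on a four-membered ring. Walking that ring gives C2, O3, C8, C9 and back to C2. C9-C8 and C2-O3 are opposite edges of the ring and share no atom. The other two edges, C9-C2 and O3-C8, are the bonds that end up double. C8 is the carbonyl carbon of the lactone, with its second oxygen outside the ring. C2 is a quaternary stereocentre, carrying a methyl group and a dimethoxymethyl group. C9 is a plain methylene. The right side is two molecules. One is the alkene `[CH2:9]=[C:2](C)C(OC)OC`, where C9-C2 rises to a double bond, with C9 as the methylene end and C2 as the substituted end. C2 is no longer a stereocentre there. The other is carbon dioxide, `O=[C:8]=[O:3]`, in which C8 carries just its two oxygens. O3 has lost C2 and stays on C8, and O3-C8 rises to a double bond. No pair of atoms that is unbonded on the left is bonded on the right. The class is one in which one molecule becomes two; for both reaction energies the reactant side's energy is taken off the product side's: a difference between the separate, relaxed molecules of the two sides; the level is B3LYP-D3(BJ)/def2-SVP in the gas phase, for geometries and harmonic frequencies too. This step has an electronic reaction energy of -4.3 kcal/mol; with zero-point energy it stands at -7.1 kcal/mol: a correction of -2.8 kcal/mol. Splitting one molecule into two turns some vibrations into free motion; each vibration holds zero-point energy even at absolute zero, and the product side carries less of that energy. Class aside, over 8,144 computed steps in which one molecule becomes two, none larger than 24 non-hydrogen atoms, the median correction is -3.8 kcal/mol, four in five from -5.0 kcal/mol to -2.4 kcal/mol; so a step of no known class is estimated by its electronic reaction energy less 3.8 kcal/mol, with 1.4 kcal/mol as the margin. Narrowed to this class (172 counted steps) the median correction is -2.6 kcal/mol and four in five fall between -3.2 kcal/mol and -2.3 kcal/mol; the step told here stands inside that range. The finer rule puts the reaction energy with zero-point energy of a further step of the class at its electronic reaction energy less 2.6 kcal/mol, margin 0.6 kcal/mol (how far that range reaches from its median); both margins are on the correction between the two kinds of energy, neither on the level's own error. The coarser rule, worked on this step, gives -8.1 kcal/mol where the calculation has -7.1 kcal/mol: 1.0 kcal/mol apart, inside the coarser rule's margin of 1.4 kcal/mol. The class's rule, worked likewise: -4.3 kcal/mol less 2.6 kcal/mol gives -6.9 kcal/mol, 0.2 kcal/mol from the computed -7.1 kcal/mol, inside the class's margin of 0.6 kcal/mol; on this step the class's rule is the closer of the two.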